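The first reaction is drawn as `N=[C:12]=[O:8].C=[CH:9][NH:4]O>>[H]/N=[C:12](/[O:8][CH:9]=C)[NH:4]O`, and the second reaction as `O=[C:6]1C[NH:3]1.C[N:2]=[C:14]=[NH:5]>>C[N:2]1[CH:14]=[N:5][NH:3]C[C:6]1=O`. The first reaction joins isocyanic acid to a hydroxylamine that bears a vinyl group on its nitrogen. With labels, the acid is `N=[C:12]=[O:8]` and the hydroxylamine is `C=[CH:9][NH:4]O`. In the acid, the central carbon C12 holds two cumulated double bonds, one to O8 and one to a terminal nitrogen that carries a hydrogen. In the hydroxylamine, N4 carries a hydrogen, a hydroxyl group and the vinyl group, whose inner carbon is C9; the other hydrogens sit on the hydroxyl oxygen and on the two vinyl carbons. Four bonds change here. N4-C9 breaks, which takes the vinyl group off nitrogen. C9-O8 forms, which places that vinyl group on the oxygen of the acid. N4-C12 forms, which attaches the hydroxyamino nitrogen to the central carbon of the acid. C12-O8 drops to a single bond. The reacting atoms N4, C9, O8 and C12 form a ring of four atoms at the transition state. The product, `[H]/N=[C:12](/[O:8][CH:9]=C)[NH:4]O`, is an isourea: C12 now bears an imine nitrogen through its double bond, the oxygen O8 and the hydroxyamino nitrogen N4. The carbon-carbon double bond of the vinyl group is drawn on both sides, and the nitrogen-oxygen bond of the hydroxylamine survives as well. What is new at the end is a carbon that bears two nitrogen atoms and one oxygen atom, and a vinyl ether link. The level is ωB97M-V/def2-TZVP on geometries from B3LYP-D3(BJ)/def2-SVP in the gas phase throughout; each barrier is counted from the separated molecules. Temperature 298.15 K; zero-point and thermal terms from a frequency calculation at B3LYP-D3(BJ)/def2-SVP. The barrier of the first reaction, kind by kind, in kcal/mol: 63.0 (electronic energy), 64.6 (with zero-point energy), 63.5 (enthalpy), 76.3 (free energy, harmonic, 1 atm), 74.5 (free energy, low modes after Grimme, 1 M).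

The second reaction joins an aziridinone, a three-membered lactam, to methylcarbodiimide. Their labelled drawings are `O=[C:6]1C[NH:3]1` for the lactam and `C[N:2]=[C:14]=[NH:5]` for the carbodiimide. The lactam ring holds the carbonyl carbon C6, a methylene carbon and the ring nitrogen N3, which carries a hydrogen. In the carbodiimide, the central carbon C14 stands between N2, which bears the methyl group, and N5, which bears H5. Three bonds form and two break. N3-C6 breaks, and the three-membered ring opens. N3-N5 forms, which creates a nitrogen-nitrogen link absent from the starting drawings. N2-C6 forms, which attaches the methyl-bearing nitrogen to the carbonyl carbon. N5-H5 breaks and C14-H5 forms, which moves the hydrogen from nitrogen to the central carbon. N2-C14 drops to a single bond. The reacting atoms N2, C14, H5, N5, N3 and C6 form a ring of six atoms at the transition state. The product is `C[N:2]1[CH:14]=[N:5][NH:3]C[C:6]1=O`. Its ring has six members: N2, C14, N5, N3, the methylene carbon and C6. C6 is still a carbonyl carbon, N2 still bears the methyl group, and C14 keeps a double bond to N5. For the second reaction, in kcal/mol: 67.6 in electronic energy, 66.2 with zero-point energy, 65.9 as an enthalpy, 77.0 as a free energy (harmonic, 1 atm), 75.8 as a free energy (low modes after Grimme, 1 M). Moving the standard state from 1 atm to 1 M lowers both free-energy barriers by 1.9 kcal/mol at 298.15 K (RT ln 24.46): in each reaction two molecules become one saddle point. What is left of the last step once the standard state is set aside, +0.1 in the first reaction and +0.7 kcal/mol in the second, is the low modes' treatment after Grimme.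

Read side by side, the drawings share one motif: each reaction starts from a carbon with two cumulated double bonds, and each product keeps one of those double bonds and shows the other as a single bond. The two part in their skeletons. The first reaction begins with open chains and ends with an open chain, its vinyl group moved from nitrogen to oxygen. The second reaction opens a three-membered ring and ends with a six-membered one. Its central carbon ends up bearing a hydrogen, whereas the central carbon of the first reaction ends up bearing three heteroatoms. Across these two drawings, one or more of the bonds that form or break in the second reaction end at a hydrogen atom, in the first reaction none does; both start from two molecules and end as one; the two are paired because their electronic barriers lie within 5.0 kcal/mol, their heavy atoms within three, they share no molecule and are not of one class. The second reaction's barrier is the higher in both: by 4.6 kcal/mol in electronic energy and by 1.3 kcal/mol in free energy (low modes after Grimme, 1 M), a gap narrower by 3.3 kcal/mol. Zero-point energy gives +3.0, the step to enthalpy -0.8, the step to free energy +1.7 and the last step -0.6 kcal/mol to the first reaction's barrier less the second's; a plus raises the first reaction's barrier against the second's. Of the four steps zero-point energy moves the gap most; in 57 of every 100 pairs of this kind (a hydrogen at the changing bonds in one reaction alone; both from two molecules to one) chosen as this one is, computed alike, in which one step leads at all, the same step leads; what zero-point energy gives, the step to enthalpy takes back in part. Zero-point energy shifts the second reaction's barrier by -1.4 and the first reaction's by +1.6 kcal/mol; the lower of the two steps is the second reaction's. N5-H5 breaks in the second reaction, and it sits at the unmethylated end of the carbodiimide chain, across C14 from N2. Counted off the drawings, the first reaction has six bonds to hydrogen at its start and the second seven. Above 2,500 cm-1 the first reaction has six modes in the two separate molecules and six at the saddle point, the second seven and six; in both the first count equals the number of bonds to hydrogen atoms; N5-H5, the one bond to hydrogen that breaks in the second reaction, stands beside one such mode that is missing at its saddle point; the first reaction has no bond to hydrogen that breaks and keeps every such mode. The modes above 2,500 cm-1 move the first reaction's barrier by -0.4 and the second's by -5.2 kcal/mol: the second reaction's part is the lower; all other modes together move the first's by +2.0 and the second's by +3.8 kcal/mol. In this pair, as in 67 of 100 of its kind, the lower zero-point step is that of the reaction with a hydrogen among the atoms whose bonds form or break; here every pair of the kind is counted, whichever step leads, and only the two zero-point steps are compared. Stretches of bonds to hydrogen make up the modes above 2,500 cm-1; the second reaction's saddle point has one such stretch fewer than the two separate molecules, that of the bond to hydrogen that breaks, and that stretch's zero-point energy comes off the barrier; all other modes together close again 1.8 kcal/mol of the gap of 4.8 kcal/mol that the modes above 2,500 cm-1 put between the two zero-point steps.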